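I start with the two molecules as drawn. The first is `Br[c:5]1o[cH:8][cH:4][cH:7]1`, a five-membered ring with one oxygen. C5 carries the bromine and is joined to the ring oxygen. C8 is the other carbon next to that oxygen and carries a hydrogen. C7 and C4 sit between them, each with a hydrogen. The second molecule is `CC(=O)/[CH:9]=[CH:3]/Cl`. C9 bears the acetyl group. C3 bears the chlorine. C9 and C3 are joined by a double bond.

Now the product, `CC(=O)[C@H:9]1[C@:5]2(Br)O[C@@H:8]([CH:4]=[CH:7]2)[C@@H:3]1Cl`. I trace the connections. C5-C9 is a new bond. C8-C3 is a new bond. Two bonds form and none breaks. The rest is a change of bond order. C5-C7 drops to a single bond. C4-C8 drops to a single bond. C9-C3 drops to a single bond. C7-C4 rises to a double bond. The oxygen stays where it was and now bridges C5 and C8. The bromine carbon ends up next to the acetyl carbon, and the chlorine carbon next to C8.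

I commit to that bookkeeping and move to the saddle point. There the reacting atoms C5, C7, C4, C8, C3 and C9 form a ring of six atoms. The located approach is endo, and the acetyl carbonyl is noted as s-cis to the reacting C9-C3 double bond.

Now I need an energy, and an energy needs a convention. For what comes next, the level is B3LYP-D3(BJ)/def2-SVP in the gas phase and the energies are given in electronic energy, unless something else is named; a barrier is counted from the separated molecules. The saddle point and the minima on both sides were optimised there. Every other level is a single point on those structures.

What is open? How high is the barrier at the geometry's own level? What do the three other levels give for the same saddle point? By how much does each differ from the geometry's own level?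

Barriers come before anything else. I take the same functional with the other basis set, then the two others by name: with the saddle point and the minima on both sides kept as optimised at B3LYP-D3(BJ)/def2-SVP, the barrier in electronic energy above the separated molecules in the gas phase comes to 13.8 kcal/mol at B3LYP-D3(BJ)/def2-SVP, 12.9 kcal/mol at B3LYP-D3(BJ)/6-31G(d), 18.7 kcal/mol at M06-2X/def2-TZVP and 18.1 kcal/mol at ωB97M-V/def2-TZVP.

The reaction energies get their own look. On the geometry's own level the calculation yields a -11.6 kcal/mol reaction energy in electronic energy between the separate, relaxed molecules of the two sides at B3LYP-D3(BJ)/def2-SVP in the gas phase. The next single point has a -14.3 kcal/mol reaction energy in electronic energy between the separate, relaxed molecules of the two sides at B3LYP-D3(BJ)/6-31G(d)//B3LYP-D3(BJ)/def2-SVP in the gas phase. Then comes a -11.9 kcal/mol reaction energy in electronic energy between the separate, relaxed molecules of the two sides at M06-2X/def2-TZVP//B3LYP-D3(BJ)/def2-SVP in the gas phase. The fourth entry is a -16.6 kcal/mol reaction energy in electronic energy between the separate, relaxed molecules of the two sides at ωB97M-V/def2-TZVP//B3LYP-D3(BJ)/def2-SVP in the gas phase.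

Now the shifts of the barrier, in the same order. Going from B3LYP-D3(BJ)/def2-SVP to B3LYP-D3(BJ)/6-31G(d)//B3LYP-D3(BJ)/def2-SVP, in electronic energy in the gas phase, moves the barrier, counted from the separated molecules, by 0.8 kcal/mol, which counts as about the same. Going from B3LYP-D3(BJ)/def2-SVP to M06-2X/def2-TZVP//B3LYP-D3(BJ)/def2-SVP, in electronic energy in the gas phase, raises the barrier, counted from the separated molecules, by 4.9 kcal/mol. Going from B3LYP-D3(BJ)/def2-SVP to ωB97M-V/def2-TZVP//B3LYP-D3(BJ)/def2-SVP, in electronic energy in the gas phase, raises the barrier, counted from the separated molecules, by 4.3 kcal/mol.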